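Start with the bonds that have to be made and broken in `C[N+:9]([B-:4](F)(F)[CH2:8][C:6](c1c(F)c(F)c(F)c(F)c1F)=[CH2:7])=[CH2:3]>>C[N:9]([B:4](F)F)[CH2:3][CH2:7][C:6](c1c(F)c(F)c(F)c(F)c1F)=[CH2:8]`: C7-C3 has to form, and C8-B4 has to break. The step drawn here, read from left to right, is a transfer of the allyl group from boron to the imine carbon within the adduct of an allylborane with an imine, over a ring of six, giving an aminoborane.

Now read the left-hand structure with me, atom by atom. B4 carries two fluorines, C8 and N9. N9 carries a methyl group and a double bond to C3, and the formal charges sit on this pair: plus on N9, minus on B4. C8 is joined to C6, and C6 holds the pentafluorophenyl ring and a double bond to C7. Now walk along the chain: C3, N9, B4, C8, C6, C7. Its two ends are C3 and C7, the atoms of the new bond, so closing them up makes a ring of six for the moment of the transfer.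

Look across the arrow. The three carbons C8, C6 and C7 are the allyl group: on the left it hangs on boron through C8, on the right it hangs on C3 through C7. C6-C8 rises to a double bond, C7-C6 drops to a single bond, and N9-C3 drops to a single bond. On the right, B4 keeps its two fluorines and N9, and both formal charges are gone.

Now to the calculation. The setting, unless another is named: electronic energy, B3LYP-D3(BJ)/def2-SVP, the gas phase, with a barrier measured from the minimum at the reactant end of the path. The charges are IAO charges and the bond orders are of Wiberg's kind, in the IAO basis.

Where does the transition state lie? 43% of the stretch of the path in which the bonds change lies before the transition state. In the calculation the reacting atoms form a ring of six there, in the chair shape. Now look at the atoms C7 and C3, and at C8 and B4. At 43% of the stretch of the path in which the bonds change, the electronic energy at B3LYP-D3(BJ)/def2-SVP in the gas phase is 7.1 kcal/mol above the minimum at the reactant end of the path, with C7-C3 at 2.09 Å (bond order 0.44), C8-B4 at 1.79 Å (0.60).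

How high is the climb? The step has a 7.1 kcal/mol barrier above the minimum at the reactant end of the path, in electronic energy at B3LYP-D3(BJ)/def2-SVP in the gas phase. The calculation also gives an 11.1 kcal/mol barrier above the minimum at the reactant end of the path, in electronic energy at ωB97M-V/def2-TZVP//B3LYP-D3(BJ)/def2-SVP in the gas phase.

Is this transition state early or late? Early or late is judged here by the bond orders: on average the two forming and breaking bonds have come 36% of their way at the transition state (early under 40%, late over 60%), which makes it early; the place on the way, in per cent of the stretch, is a second measure. The path has a single stage.

And where do C7-C3 and C8-B4 stand once you have passed the top? At 74% of the stretch of the path in which the bonds change, the electronic energy at B3LYP-D3(BJ)/def2-SVP in the gas phase is 6.8 kcal/mol below the minimum at the reactant end of the path, with C7-C3 at 1.65 Å (bond order 0.89), C8-B4 at 2.09 Å (0.26). From the point at 74% of that stretch the energy has 13.1 kcal/mol yet to fall to the minimum at the product end of the path. The step as a whole comes out with a -19.9 kcal/mol reaction energy between the minima at the two ends of the path, in electronic energy at B3LYP-D3(BJ)/def2-SVP in the gas phase.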